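On seeing the structures, the forecaster pictured a ring of four atoms at the transition state, and it reasoned that such a ring should make the step costly. Before following that thought, what do the drawings themselves say? The reactant is `C=[CH:5][C:4](O)(O)[NH:8][CH:3]=O`, and the two products are `O[C:4](O)=[NH:8]` and `C=[CH:5][CH:3]=O`. Between these pictures C3-C5 forms, C4-C5 breaks and N8-C3 breaks, and C4-N8 rises to a double bond. The reacting atoms C5, C4, N8 and C3 make up the ring of four.

What did the forecaster weigh against the cost of that ring? The forecaster argued that the two hydroxyl groups on C4 should steady the positive character expected there as C4-C5 stretched. It mistakenly reasoned that the vinyl group would spread out the negative character expected on C5, when in fact a vinyl anion holds its charge in a σ orbital that is not conjugated with the π bond; it also reasoned that C3 should be an easy target for C5. The forecaster held that these helps would soften the barrier, yet it still expected a neutral, uncatalysed step of this kind to be demanding. On the geometry, the forecaster expected breaking and forming to be roughly balanced, with C4-C5 clearly stretched and with C3-C5 guessed to be somewhat the longer of the two. The forecaster assumed that reactant and products would differ little in energy, and it concluded that the transition state should be central.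

What has to be known first? The distances in the ring. At the saddle point the calculation gives lengths of 1.79 Å for C3-C5 and 2.07 Å for C4-C5 and 1.58 Å for N8-C3 at the transition state. Set side by side, C3-C5 at the transition state, 1.79 Å, is shorter than C4-C5, 2.07 Å.

Distances alone do not say how much bonding remains, and a definition is needed for that: charges are IAO charges and bond orders are Wiberg bond orders in the IAO basis, at B3LYP-D3(BJ)/def2-SVP on the data set's geometries. With it, the calculation gives a C3-C5 bond order of 0.60 at the transition state, a C4-C5 bond order of 0.33 and an N8-C3 bond order of 0.75. The fourth side of the ring shows a C4-N8 bond order of 1.13. How far has each bond come, as a share of its own change? On the two carbon-carbon bonds: C3-C5 stands at 56% of its change in bond order, and C4-C5 stands at 66% of its change in bond order. On the bond from nitrogen to the formyl carbon: N8-C3 stands at 38% of its change in bond order. For the ring as a whole, on average the three forming and breaking bonds stand at 53% of their change in bond order.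

Where does the charge sit at the saddle point? The calculation gives C4 with a charge of 0.59 e and C5 with a charge of -0.25 e. On the other two ring atoms it gives N8 with a charge of -0.49 e and C3 with a charge of 0.27 e.

Now the energies, and with them the question of what kind they are: unless something else is named, an energy here is an electronic energy at B3LYP-D3/TZVP in the gas phase, and a barrier is counted from the reactant as the data set optimised it on its own. The energies are the RGD1 data set's own, at B3LYP-D3/TZVP; the set assigned the saddle point to this reaction with a trained classifier and reports no path followed from it at a DFT level; bond orders and charges are ours, at B3LYP-D3(BJ)/def2-SVP on the data set's geometries. How high is the saddle point? The calculation gives a barrier of 78.9 kcal/mol in electronic energy at B3LYP-D3/TZVP in the gas phase (above the reactant as the data set optimised it on its own). How do the two sides compare? The calculation gives a reaction energy of 27.5 kcal/mol in electronic energy at B3LYP-D3/TZVP in the gas phase (between the molecules of the two sides, each as the data set optimised it on its own). At this level the calculation puts the reactant and the separate products further apart in energy than the forecaster assumed. For the way back it gives a 51.4 kcal/mol reverse barrier in electronic energy at B3LYP-D3/TZVP in the gas phase (above the separate products, each as the data set optimised it on its own).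

That leaves the guesses, one at a time. On the height: the blind forecast of 47.0 kcal/mol for the barrier in electronic energy at B3LYP-D3/TZVP in the gas phase (above the reactant as the data set optimised it on its own) came out 31.9 kcal/mol too low. On the new carbon-carbon bond: the blind forecast of 2.15 Å for C3-C5 at the transition state came out 0.36 Å too long. On the carbon-carbon bond that is given up: the forecast of 2.05 Å for C4-C5 came out 0.02 Å too short, which counts as a hit. On where the saddle point stands between the two sides: the blind forecast that the transition state would be central holds: the transition state is central.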